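The forecaster thought at once of a reactive dipole on seeing `CC[C:5]#[N+:3][CH2-:9].CC(=O)OC[C:4]#[C:1]C>>CC[C:5]1=[N:3][CH2:9][C:1](C)=[C:4]1COC(C)=O`. As drawn, from left to right, this step is a 1,3-dipolar cycloaddition of a nitrile ylide to an alkyne. Partner A is `[CH2-:9][N+:3]#[C:5]CC`, which bears N3, C5 and C9, and partner B is `C[C:1]#[C:4]COC(C)=O`, which bears C1 and C4.

The drawing deserves a careful reading. In partner A the chain runs from C5, which carries the ethyl group, through N3 to C9. N3 bears the formal positive charge and C9 the formal negative one. In partner B the triple bond joins C1, which carries a methyl group, to C4, which carries a methylene group bearing the ester. C5-C4 and C9-C1 are the two new bonds. The product holds a five-membered ring. As drawn, C5 ends up double-bonded to N3 and C1 double-bonded to C4.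

What needs answering next? Three things: how high the climb is, how long the two new contacts are at the saddle point, and where on the path that saddle point stands.

Take the height. The forecaster reasoned that a dipole of this kind should have a high-lying occupied orbital. It reasoned that the methyl group and the ester-bearing side chain would donate weakly or stay nearly neutral. The forecaster expected a moderate gap between the orbitals of dipole and alkyne. The forecaster inferred a definite figure from that gap for the climb above the complex of the two partners.

Take the contacts. The forecaster expected the two new contacts to differ in length at the saddle point. The forecaster reasoned that C9 should be the site of greatest electron density. C9 would reach toward C1 first and hold the tighter contact. C5 was thought to be the less nucleophilic carbon of the dipole, probably mistakenly, since in a simple nitrile ylide this nitrile carbon is usually the more nucleophilic end. On the forecaster's premise, C5-C4 should stay the longer contact.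

Take the position on the path. The forecaster argued that a reactive dipole and a ring closure releasing considerable energy should place the transition state early. Both forming bonds would still be stretched there.

Now the calculation has to speak. The setting, unless another is named: electronic energy, ωB97M-V/def2-TZVP//B3LYP-D3(BJ)/def2-SVP, the gas phase, with a barrier measured from the complex of the two partners.

What does it cost to bend each partner into its shape at the saddle point? The electronic distortion energy of partner A at B3LYP-D3(BJ)/def2-SVP in the gas phase, 9.9 kcal/mol, is larger than that of partner B, 7.5 kcal/mol. And what does the contact return? Their meeting brings an electronic interaction energy of -12.3 kcal/mol between the two distorted partners at the transition state at B3LYP-D3(BJ)/def2-SVP in the gas phase.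

How high is the climb itself, and how much does that height depend on the functional chosen? One set of structures, the saddle point and the minima on both sides as optimised at B3LYP-D3(BJ)/def2-SVP, gives a barrier in electronic energy above the complex of the two partners in the gas phase of 14.0 kcal/mol at B3LYP-D3(BJ)/def2-SVP, 13.4 kcal/mol at M06-2X/6-31G(d), 15.2 kcal/mol at ωB97X-D/6-311+G(d,p), 15.4 kcal/mol at ωB97X-D/def2-TZVP and 13.9 kcal/mol at ωB97M-V/def2-TZVP. The blind forecast of 14.0 kcal/mol for the barrier in electronic energy above the complex of the two partners at ωB97M-V/def2-TZVP//B3LYP-D3(BJ)/def2-SVP in the gas phase turned out 0.1 kcal/mol too high, which counts as a hit.

What waits at the end of the path? Past the saddle point comes a reaction energy of -91.5 kcal/mol between the minima at the two ends of the path, in electronic energy at ωB97M-V/def2-TZVP//B3LYP-D3(BJ)/def2-SVP in the gas phase.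

Which distance separates C5 from C4 at the saddle point? The optimised structure has C5-C4 measuring 2.47 Å at the transition state. The forecast of 2.65 Å for C5-C4 turned out 0.18 Å too long. The path carries this bond on to C5-C4 measuring 1.49 Å at the product end of the path.

And the other pair of atoms? At the saddle point there stands C9-C1 measuring 2.47 Å at the transition state. The forecast of 2.25 Å for C9-C1 turned out 0.22 Å too short. Next on the path comes C9-C1 measuring 1.51 Å at the product end of the path.

Distances alone leave a question open: how much bonding exists at that point? Charges are IAO charges and bond orders are Wiberg bond orders in the IAO basis, at B3LYP-D3(BJ)/def2-SVP. The calculation finds a C5-C4 bond order of 0.19 at the transition state and a C9-C1 bond order of 0.21. The triple bond of partner B and the link between N3 and C9 answer with a C4-C1 bond order of 2.57 and a C9-N3 bond order of 1.46.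

Which way does charge travel? Partner A has given up 0.12 e of charge at the transition state, and partner B has taken up 0.12 e of charge at the transition state. At C5 the computed values are a charge of -0.06 e on C5 at the reactant end of the path and a charge of 0.03 e on C5 at the transition state.

How many stages does the path have? The path has a single stage.

Where, then, does the saddle point stand? C5-C4 has covered 18% of the way to its product bond order at the transition state, and C9-C1 has covered 20% of the way to its product bond order. C9-C1 and C5-C4 are about equally far along at the transition state. The two forming bonds have made 19% of their change in bond order on average at the transition state. The blind forecast that the transition state would be early holds: this is an early transition state.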